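`F[C:8]F.Fc1cc(F)cc([C:5]#[C:9]C(F)(F)F)c1`

In the drawn structures, C8 carries two fluorine atoms and nothing else. C5 and C9 are the two carbon atoms of the triple bond: C5 bears a phenyl ring with two fluorine atoms, and C9 bears the trifluoromethyl group. The step as drawn is `F[C:8]F.Fc1cc(F)cc([C:5]#[C:9]C(F)(F)F)c1>>Fc1cc(F)cc([C:5]2=[C:9](C(F)(F)F)[C:8]2(F)F)c1`. The step drawn here, read from left to right, is an addition of a singlet carbene to an alkyne (a cyclopropene forms). Two bonds form, C8-C5 and C8-C9, and the bond between C5 and C9 is drawn triple on the left and double on the right.

From these structures, the forecaster reasoned that the fluorine lone pairs would donate into the empty p orbital on C8 and temper the carbene. It reasoned that the trifluoromethyl group on C9 and the fluorinated ring on C5 would both draw electrons from the alkyne. An electrophilic carbene should therefore face a higher barrier on this alkyne than on a plain one. The forecaster expected C5 to stabilize a developing positive charge better than C9. It inferred that the C8-C5 bond should thus run ahead along the path, and that C8-C9 should close afterward as the carbene pivots into the ring, but this reasoning is mistaken: positive charge develops on C5 when an electrophile bonds first to C9. The forecaster assumed that a single transition state and no intermediate would lie on the way, giving one continuous stage. The forecaster concluded that a stabilized carbene and a deactivated alkyne would give a central transition state.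

The path itself comes next. What follows is electronic energy at B3LYP-D3(BJ)/def2-SVP in the gas phase wherever nothing else is named, with each barrier counted from the complex of the two partners. The bond orders are of Wiberg's kind, in the IAO basis.

Where does the transition state lie? The transition state lies at 25% of the stretch of the path in which the bonds change. The bonds to read there are C8-C5 and C8-C9: 25% into the stretch of the path in which the bonds change, the electronic energy at B3LYP-D3(BJ)/def2-SVP in the gas phase stands at 4.2 kcal/mol above the complex of the two partners; C8-C5 is 2.70 Å long (bond order 0.18), C8-C9 is 2.15 Å long (0.27). The blind forecast that the transition state would be central does not hold: the two forming bonds have made 22% of their change in bond order at the transition state, on average: by that measure (under 40% early, over 60% late) it is early; where it lies on the way, in per cent of the stretch, is another measure.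

Do the two new bonds change together or one after the other? The blind forecast that C8-C5 would change before C8-C9 along the path has the numbers leaning against it: they put C8-C9 ahead, though not by enough on every measure for a firm call.

How high is the barrier? The climb to the saddle point comes out as a barrier in electronic energy above the complex of the two partners at ωB97M-V/def2-TZVP//B3LYP-D3(BJ)/def2-SVP in the gas phase that comes to 8.0 kcal/mol. Beside it stands a barrier in electronic energy above the complex of the two partners at B3LYP-D3(BJ)/def2-SVP in the gas phase that comes to 4.2 kcal/mol. The blind forecast of 15.0 kcal/mol for the barrier in electronic energy above the complex of the two partners at B3LYP-D3(BJ)/def2-SVP in the gas phase lies 10.8 kcal/mol over the calculated value. On the shape of the path, the blind forecast that the path would run in one stage holds: the path runs in one stage.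

Past the saddle point, the bonds to read remain C8-C5 and C8-C9: 98% into the stretch of the path in which the bonds change, the electronic energy at B3LYP-D3(BJ)/def2-SVP in the gas phase stands at 34.3 kcal/mol below the complex of the two partners; C8-C5 is 1.62 Å long (bond order 0.84), C8-C9 is 1.42 Å long (1.02). The point at 98% of that stretch is not the path's end: its energy stands 19.9 kcal/mol above the minimum at the product end of the path. The calculation gives a reaction energy in electronic energy between the minima at the two ends of the path at B3LYP-D3(BJ)/def2-SVP in the gas phase that comes to -54.2 kcal/mol.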